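`N=[C:2]=[CH2:3].N=[C:7]=[O:8]`

Begin with the ring of four reacting atoms at the saddle point: C2, C3, C7 and O8, the atoms in which every bond change of this step lies. Here is the reaction as drawn: `N=[C:2]=[CH2:3].N=[C:7]=[O:8]>>[H]/N=[C:2]1\[O:8]/[C:7](=N/[H])[CH2:3]1`. What changes in this step is this: a carbon-carbon bond forms, a carbon-oxygen bond forms, a carbon-carbon double bond becomes a single bond and a carbon-oxygen double bond becomes a single bond; the class of this step holds steps that start from two molecules, taken from a public data set and computed anew, that share one pattern of such changes with it. Of a structure only the changing bonds, and which of them have an atom in common, decide on membership; 10 non-hydrogen atoms is the largest member's size.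

What are the two molecules? On the left you see ketenimine, `N=[C:2]=[CH2:3]`. Its C3 is a methylene end with two hydrogens, double-bonded to C2, and C2 carries a second double bond to a nitrogen that bears one hydrogen. Beside it you see isocyanic acid, `N=[C:7]=[O:8]`. Its C7 has a double bond to O8 and another to a nitrogen with one hydrogen, and O8 bears nothing further. Which atoms join? The methylene carbon C3 joins C7, so C3-C7 forms. O8 joins C2, so C2-O8 forms. In the same step, C3-C2 drops to a single bond and C7-O8 drops to a single bond. What is new in the product, `[H]/N=[C:2]1/[CH2:3]/[C:7](=N\[H])[O:8]1`? You now have a four-membered ring in which O8 bridges C2 and C7, and C3 bridges them too.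

The two barriers told here count from the separated molecules; in this class two molecules meet at the saddle point; all at B3LYP-D3(BJ)/def2-SVP in the gas phase, the geometries and harmonic frequencies too. To the electronic barrier is added the change in zero-point energy, the energy that a molecule's vibrations keep even at absolute zero. This step's barrier is 34.4 kcal/mol in electronic energy and 36.1 kcal/mol with zero-point energy: a correction of +1.7 kcal/mol. Four in five of 181 counted steps of the class show a correction from +0.1 kcal/mol to +2.0 kcal/mol, median +1.0 kcal/mol; this step's correction lies inside that range. On a further step of the class add 1.0 kcal/mol to the electronic barrier and keep a margin of 1.0 kcal/mol: that held in at least four of five counted steps. On this step the rule predicts 35.4 kcal/mol, the calculation finds 36.1 kcal/mol, 0.7 kcal/mol away, inside the margin.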